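The question is by what path, and over what barrier, `N[N:9](N)[CH2:6][CH:1](N)[OH:8]>>N[N:9](N)[CH:1](N)[CH2:6][OH:8]` runs.

In the structure on the left, C1 bears an amino group and the hydroxyl group with O8. Its neighbour C6 is a methylene carbon that bears N9, and N9 carries two amino groups of its own. In the structure on the right, C1 bears the amino group and N9, while C6 bears O8. So C1-O8 and C6-N9 break, and C1-N9 and C6-O8 form. The reacting atoms C1, C6, O8 and N9 make a ring of four atoms at the transition state.

The forecaster reasoned that hydroxide would be a poor leaving group but that the amino lone pair on C1 would push it out, so the loss of O8 should be the first event. N9 would then lean over toward C1 and bridge the two carbons, and only after that should C6-N9 give way. The forecaster pictured a path in two stages through one transition state, with the loss of oxygen from C1 first and the closure of O8 onto C6 second. The transition state was expected to be central because the most assisted bond would break first. A bridged geometry and a poor leaving group should raise the barrier, while the help from the amino group and from N9 should lower it.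

For what follows, energies are given in electronic energy at B3LYP-D3(BJ)/def2-SVP in the gas phase, unless something else is named, and a barrier is counted from the minimum at the reactant end of the path. Likewise, charges are IAO charges and bond orders are Wiberg bond orders in the IAO basis.

Where does the transition state lie? The transition state lies at 43% of the stretch of the path in which the bonds change. Look at C1 and C6 there: 43% into the stretch of the path in which the bonds change, the electronic energy at B3LYP-D3(BJ)/def2-SVP in the gas phase stands at 85.2 kcal/mol above the minimum at the reactant end of the path; C1-N9 is 2.52 Å long (bond order 0.14), C6-O8 is 1.84 Å long (0.46), C1-O8 is 2.11 Å long (0.24), C6-N9 is 2.09 Å long (0.34). How do the two forming bonds compare at that saddle point? At the transition state, C6-O8 is further along than C1-N9.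

How high is the pass? The climb comes out as a barrier in electronic energy above the minimum at the reactant end of the path at ωB97M-V/def2-TZVP//B3LYP-D3(BJ)/def2-SVP in the gas phase that comes to 92.0 kcal/mol. Beside it stands a barrier in electronic energy above the minimum at the reactant end of the path at B3LYP-D3(BJ)/def2-SVP in the gas phase that comes to 85.2 kcal/mol. The blind forecast of 42.0 kcal/mol for the barrier in electronic energy above the minimum at the reactant end of the path at B3LYP-D3(BJ)/def2-SVP in the gas phase lies 43.2 kcal/mol under the calculated value.

For the position of the saddle point, the blind forecast that the transition state would be central holds: the four forming and breaking bonds have made 50% of their change in bond order at the transition state, on average: by that measure (under 40% early, over 60% late) it is central; where it lies on the way, in per cent of the stretch, is another measure.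

Do the four bonds change together or one after the other? The blind forecast that C1-O8 would change before C1-N9 along the path holds: along the path C1-O8 changes before C1-N9. In figures, C1-O8 reaches half of its change at 27% of the stretch of the path in which the bonds change, and C1-N9 reaches half of its change at 70% of that stretch. Along the path C1-N9 lags behind C6-N9. So the blind forecast that N9 would bridge the two carbons before C6-N9 gave way does not hold. As to the shape of the path, the blind forecast that the path would run in two stages does not hold: the path has a single stage.

Then look at C6-O8 and C6-N9: 73% into the stretch of the path in which the bonds change, the electronic energy at B3LYP-D3(BJ)/def2-SVP in the gas phase stands at 49.0 kcal/mol above the minimum at the reactant end of the path; C1-N9 is 2.23 Å long (bond order 0.54), C6-O8 is 1.42 Å long (0.93), C1-O8 is 2.31 Å long (0.05), C6-N9 is 2.43 Å long (0.03). The point at 73% of that stretch is not the path's end: its energy stands 49.3 kcal/mol above the minimum at the product end of the path. The path as a whole has a reaction energy in electronic energy between the minima at the two ends of the path at B3LYP-D3(BJ)/def2-SVP in the gas phase that comes to -0.3 kcal/mol.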